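Notes on the nitrile sulfide step, for later. Start at the reactant end of the path, with the two partners and their bonds as drawn on the left of the arrow: `CCC[C:4]#[N+:1][S-:3].NC(=O)[CH:2]=[CH2:9]>>CCC[C:4]1=[N:1][S:3][C@H:2](C(N)=O)[CH2:9]1`.

As drawn, from left to right, this step is a 1,3-dipolar cycloaddition of a nitrile sulfide to an alkene.

Left partner, `CCC[C:4]#[N+:1][S-:3]`: a propyl chain sits on C4, C4 is triple-bonded to N1, and N1 is bonded to S3. Formal charges: plus on N1, minus on S3. Right partner, `[CH2:9]=[CH:2]C(N)=O`: a carbon-carbon double bond joins C2 and C9. C2 carries the amide group and one hydrogen, and C9 is the methylene end.

Now the right of the arrow. The product `CCC[C:4]1=[N:1][S:3][C@H:2](C(N)=O)[CH2:9]1` holds a five-membered ring with one nitrogen, one sulfur and three carbons. In it C4 is bonded to C9 and double-bonded to N1, N1 is bonded to S3, S3 to C2, and C2 to C9, with the amide group still on C2. The propyl chain stays on C4. The drawn product carries no formal charges.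

Reading the two sides against each other, the new bonds are C4-C9 and S3-C2. C9-C2 drops to a single bond. C4-N1 goes from triple to double as drawn. That makes four bonds to follow, two of them new.

What is open: how high is the barrier, and where does the transition state lie on the stretch in which the bonds change? In how many stages do the bonds change? Where on that stretch does each new bond reach half of its change?

Conventions for the numbers: energies are given in electronic energy at B3LYP-D3(BJ)/def2-SVP in the gas phase, unless something else is named, and a barrier is counted from the complex of the two partners. By bond order is meant the Wiberg bond order in the IAO basis.

On the climb, look at the two pairs of atoms that are bonded in the product, C4 with C9 and S3 with C2, and read their distances and bond orders. At 26% of the stretch of the path in which the bonds change the electronic energy at B3LYP-D3(BJ)/def2-SVP in the gas phase is 13.8 kcal/mol above the complex of the two partners, with C4-C9 at 2.27 Å (bond order 0.22), S3-C2 at 2.85 Å (0.17).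

Next, the top of the climb. The transition state comes at 31% of the stretch of the path in which the bonds change. The height of that saddle point comes out in the calculation as a barrier in electronic energy above the complex of the two partners at B3LYP-D3(BJ)/def2-SVP in the gas phase that comes to 14.2 kcal/mol. Beside it stands a barrier in electronic energy above the complex of the two partners at ωB97M-V/def2-TZVP//B3LYP-D3(BJ)/def2-SVP in the gas phase that comes to 17.2 kcal/mol. Judged by how far the bond changes have come, the transition state is early.

Now the number of stages. Along the path the bonds change in one stage.

And the two new bonds, each on its own? C4-C9 reaches half of its change at 42% of the stretch of the path in which the bonds change. S3-C2 reaches half of its change at 52% of that stretch.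

Next to read: the same two new bonds at a point near the close of the stretch. At 97% of the stretch of the path in which the bonds change the electronic energy at B3LYP-D3(BJ)/def2-SVP in the gas phase is 24.6 kcal/mol below the complex of the two partners, with C4-C9 at 1.53 Å (bond order 0.98), S3-C2 at 2.06 Å (0.85). The point at 97% of that stretch is not the path's end: its energy stands 5.5 kcal/mol above the minimum at the product end of the path. The calculation gives a -30.1 kcal/mol reaction energy in electronic energy between the minima at the two ends of the path at B3LYP-D3(BJ)/def2-SVP in the gas phase. B3LYP-D3(BJ)/def2-SVP puts this step's reaction energy too high: on the same geometries ωB97M-V/def2-TZVP gives -38.8 kcal/mol.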